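The forecaster had the drawn structures, the bonds that change, the level and the medium, and it saw no number of the calculation. The reaction as drawn is `[NH+:6]1([C@](OC)([O-:4])[C@@H]2N(N=C(c3ccc(cc3)-c3ccco3)S2)C(=O)CCS)CCCC1.c1cc[nH:5][c:9](=[O:10])c1>>O(C)[C@@]([N:6]1CCCC1)([OH:4])[C@H]1SC(c2ccc(-c3occc3)cc2)=NN1C(CCS)=O.c1ccc[n:5][c:9]1[OH:10]`. In kind, the step is a proton relay via 2-pyridone that turns a zwitterionic tetrahedral adduct into the neutral one.

The substrate has a tetrahedral carbon with four substituents: a methoxy group, the oxygen O4 with a formal negative charge, the pyrrolidine nitrogen N6 with a formal positive charge and the hydrogen H6, and a five-membered ring that holds one sulfur and two nitrogens. That ring bears an aryl group with a furan ring and an acyl chain with a terminal thiol. The pyridone carries H5 on its ring nitrogen N5, and its oxygen O10 is doubly bonded to C9, the ring neighbour of N5. In the products O4 bears the former H5, O10 bears the former H6, and N6 is a neutral ring nitrogen. Two bonds form, O4-H5 and H6-O10, and two break, N6-H6 and N5-H5, while O10-C9 turns into a single bond.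

The forecaster reasoned that charges separated on atoms bonded to the same carbon would be very unfavourable in the gas phase. It thought that nothing but the pyridone partner would stabilise them. The forecaster argued that the pyridone should suit this relay because its two sites are adjacent. The forecaster judged that the main cost of the barrier should be the loss of pyridone character and the reorganisation of the cycle, and not the proton transfer itself. The forecaster thought the bare negative oxygen O4 a very strong base and the pyridone N5-H5 bond fairly acidic. It also expected the two protons to move unequally. H5 should move towards O4 first because that would neutralise the most basic site. N5-H5 should therefore be clearly stretched at the transition state. H6 should move afterwards since O10 should become strongly basic only once N5 has lost its proton. N6-H6 should therefore be only moderately lengthened there.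

Now the calculation. The neural network potential OrbMol v2 yielded energies and geometries. Gas-phase free energy (low modes treated after Grimme, 1 atm and 298 K) is meant, counted from the path's first minimum; at the start of the path the molecules lie together as a single complex.

The step faces a 3.1 kcal/mol barrier. The blind forecast of 3.0 kcal/mol for the barrier came out 0.1 kcal/mol too low. The step comes with a reaction energy of -2.8 kcal/mol between the minima at either end, the products lying together as one complex. The barrier counts from one arrangement and conformer of the partners, and a lower one may exist.

The two new bonds come next. O4-H5 at the saddle, 1.16 Å, is shorter than H6-O10, 1.48 Å. In the optimised structures the two new bonds stand at an O4-H5 distance of 0.99 Å in the path's last minimum and an H6-O10 distance of 1.00 Å at the path's end. GFN2-xTB yielded the Wiberg bond orders. The two new bonds show an O4-H5 bond order of 0.49 in the transition structure and an H6-O10 bond order of 0.20. The two bonds that break show an N6-H6 bond order of 0.70 and an N5-H5 bond order of 0.38. The carbon-oxygen bond of the pyridone, O10-C9, shows an O10-C9 bond order of 1.39.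

Around N6, the optimised structures carry an N6-H6 distance of 1.04 Å at the reactant end and an N6-H6 distance of 1.09 Å at the transition state. The forecast of 1.15 Å for N6-H6 turned out 0.06 Å too long. Around N5, the same structures carry an N5-H5 distance of 1.06 Å at the reactant end of the path and an N5-H5 distance of 1.33 Å in the transition structure. The guess of 1.30 Å for N5-H5 ended up 0.03 Å too short. The potential was trained to match ωB97M-V in def2-TZVPD. To match DFT on steps of this kind, the energy of the saddle point was lowered by three tenths of a kcal/mol.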